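`COC(C[C:2](C)([CH3:4])[N+:5](=[O:6])[O-:1])OC`

How far has the C2-N5 bond gone by the time H4 stands between C4 and O1? The step as drawn is `COC(C[C:2](C)([CH3:4])[N+:5](=[O:6])[O-:1])OC>>COC(C[C:2](C)=[CH2:4])OC.[N:5](=[O:6])[OH:1]`. As drawn, from left to right, this step is a five-centre loss of nitrous acid from a nitroalkane. C2 carries four groups: a plain methyl group, the methyl group built on C4, a methylene group leading on to the carbon with the two methoxy groups, and the nitro nitrogen N5. That nitrogen bears a formal positive charge, O1 bears a formal negative charge, and O6 is drawn with a double bond to N5. Reading the two sides against each other, one bond forms and two break: H4-O1 forms, while H4-C4 and C2-N5 break. C4-C2 rises to a double bond. The drawing leaves several matters open. Does the hydrogen cross while the carbon-nitrogen bond is still intact, or has that bond already gone? Where between reactant and product does the saddle point lie? What does the climb cost, and where does the step end?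

The path has a single stage, and its saddle point has a single imaginary frequency of 1390i cm-1. The bonds that break start from a C2-N5 distance of 1.56 Å at the reactant end of the path and an H4-C4 distance of 1.10 Å. The optimised saddle point shows 1.27 Å for H4-O1 and 1.36 Å for H4-C4 and 2.31 Å for C2-N5 at the transition state. The new bond to oxygen arrives at an H4-O1 distance of 0.98 Å at the product end of the path. By bond order is meant the Wiberg bond order in the IAO basis, by charge the IAO charge, at B3LYP-D3(BJ)/def2-SVP. Around the travelling hydrogen, the saddle point has an H4-O1 bond order of 0.41 at the transition state and an H4-C4 bond order of 0.43. Along the path H4-C4 and H4-O1 change together, and H4-O1 has covered 52% of the way to its product bond order at the transition state, while H4-C4 has covered 58% of the way to its product bond order. And the carbon-nitrogen bond? The bond order of H4-C4 at the transition state, 0.43, is larger than that of C2-N5, 0.18. C2-N5 has covered 78% of the way to its product bond order at the transition state, and C2-N5 is further along than H4-O1 at the transition state. Likewise, at the transition state, C2-N5 is further along than H4-C4. Which atoms carry the motion along the imaginary mode? H4-C4 makes up 51% of the stretching of the three forming and breaking bonds in the imaginary mode, H4-O1 makes up 49% of the stretching of the three forming and breaking bonds in the imaginary mode, and C2-N5 makes up 0% of the stretching of the three forming and breaking bonds in the imaginary mode. The forming alkene unit has a C4-C2 bond order of 1.42 at the transition state. What happens to the charge on the nitrogen as it parts from carbon? The reactant has N5 with a charge of 0.54 e at the reactant end of the path, and the saddle point has N5 with a charge of 0.26 e at the transition state. Where, then, does the saddle point lie? The three forming and breaking bonds have made 63% of their change in bond order on average, and this is a late transition state.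

How high is the climb? Unless something else is named, an energy here is an enthalpy at ωB97M-V/def2-TZVP on geometries from B3LYP-D3(BJ)/def2-SVP in the gas phase and a barrier is counted from the minimum at the reactant end of the path. The calculation gives a barrier that comes to 39.6 kcal/mol in enthalpy above the minimum at the reactant end of the path at ωB97M-V/def2-TZVP//B3LYP-D3(BJ)/def2-SVP in the gas phase. For the products `C=C(C)CC(OC)OC` and `O=NO`, the step closes with a reaction energy of 14.6 kcal/mol in enthalpy between the minima at the two ends of the path at ωB97M-V/def2-TZVP//B3LYP-D3(BJ)/def2-SVP in the gas phase.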